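The drawn structures frame the case: `CC(O[C@@H]1[C@@H](C([CH:5]=[CH2:3])=C)[C@H]2C([C@H](CC=C(C)C)OC(=O)C2)=CO1)=O.c1c(ccc([C:9]#[N+:6][O-:8])c1)F>>C1C(O[C@@H](CC=C(C)C)C2[C@@H]1[C@@H]([C@H](OC=2)OC(C)=O)C([C@@H:5]1[O:8][N:6]=[C:9](c2ccc(cc2)F)[CH2:3]1)=C)=O`. The substrate is a fused bicyclic molecule with an ester group, a lactone ring and, on one ring carbon, a pair of adjacent carbon-carbon double bonds. The terminal methylene carbon C3 is double-bonded to C5, and C5 is bonded to a carbon that bears a second terminal methylene. In the fluorophenyl nitrile oxide, C9 carries the aryl ring and is bonded to N6, and N6 is bonded to O8. In the product, C3-C9 and C5-O8 are new bonds, C3-C5 becomes single, and C9-N6 is drawn as a double bond. The product holds a new five-membered ring, and the other alkene of the pair is drawn unchanged.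

Read left to right, the step is a cycloaddition of a nitrile oxide to a terminal alkene.

The forecaster saw the structures, the bonds that change, the method and the questions, but no number. The forecaster reasoned that carbon-carbon bonding at the terminus C3 should be the more advanced of the two. It reasoned that conjugation with the neighbouring alkene would stabilise density developing at C5. It expected C5-O8 to remain the longer bond, because O8 approaches a branched position beside the bicyclic substituent. Oxygen's smaller radius would normally shorten that distance, but the forecaster judged that substitution and conjugation would offset it.

The forecaster argued that bending the dipole at carbon and nitrogen should be the main cost of the barrier. It expected conjugation in the diene to lower the barrier slightly, because the diene should have a narrower frontier orbital gap than a simple alkene. The aryl group should have a small effect, and the para fluorine should matter little. The forecaster reasoned that the ester, the lactone and the acetal could bind the polar dipole, and that some of this binding would be lost at the oriented transition state. The forecaster concluded that this loss would add to the barrier. The source of structures and energies is a neural network potential, OrbMol v2. The potential was built to copy ωB97M-V with def2-TZVPD. Geometries and energies both carry a correction from a small network taught on like steps at the potential's target DFT level.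

The calculation returns a C3-C9 length of 2.17 Å in the transition state; the guess of 2.22 Å for C3-C9 turned out 0.05 Å too long. For the oxygen side, the optimised structure has a C5-O8 distance of 2.33 Å in the transition state. The forecast of 2.42 Å for C5-O8 was 0.09 Å too long. The product, for comparison, has a C3-C9 separation of 1.50 Å at the end of the path and a C5-O8 distance of 1.46 Å at the product end of the path.

The charges and the Wiberg bond orders are from GFN2-xTB. The two forming bonds stand as C3-C9 with a bond order of 0.27 in the transition structure and C5-O8 with a bond order of 0.16. The bonds that the partners bring along appear as C3-C5 with a bond order of 1.64, C9-N6 with a bond order of 2.04 and N6-O8 with a bond order of 1.39. Between the partners, the substrate has given up electron density at the saddle point, and the fluorophenyl nitrile oxide has taken up electron density at the transition state.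

The energies remain. Counting starts at the complex of the two partners, in gas-phase electronic energy. Overall the step comes out with an energy change of -43.3 kcal/mol from start to end of the path. This step has a barrier that comes to 16.2 kcal/mol; the blind guess of 14.5 kcal/mol for the barrier was 1.7 kcal/mol too low. The barrier is counted from a single arrangement and conformer of the partners, and a lower one is not ruled out.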